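Four alkynes, one reagent, one ring closure: what at the transition state moves along with the barrier?

I start from a drawing, with the isobutyl case as my model: `COC(=O)[N:3]=[N+:5]=[N-:4].CC(C)C[C:8]#[CH:9]>>COC(=O)[n:3]1[n:5][n:4][c:8](CC(C)C)[cH:9]1`. I read the left side. One molecule, `COC(=O)[N:3]=[N+:5]=[N-:4]`, holds a chain of three nitrogens. N3 carries the ester group. N5 is the central atom, with a formal plus charge. N4 is the terminal atom, with a formal minus charge. The other molecule, `[CH:9]#[C:8]CC(C)C`, has a triple bond between C8 and C9. C9 carries a hydrogen. C8 carries the group.

Now the right side. N3-C9 forms. N4-C8 forms. These are the two new bonds, in all four members. I check the product, `COC(=O)n1cc(CC(C)C)nn1`. It has a five-membered ring of three nitrogens and two carbons.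

The ester side stays as drawn in every member. What varies is the group on C8, one bond from a reacting atom. I write down the other three alkynes: `C#CC(F)F` for the difluoromethyl member, `C#CCC(=O)OC` for the (methoxycarbonyl)methyl member and `C#Cc1ccco1` for the 2-furyl member.

I sort them by the atom bound to C8. In the isobutyl and (methoxycarbonyl)methyl members it is a methylene carbon. Past that carbon, the isobutyl group branches into two methyl groups, and the other chain ends in an ester group. In the difluoromethyl member it is a single saturated carbon with two fluorines and a hydrogen. In the 2-furyl member it is a ring carbon, bound to the oxygen of a five-membered ring with two drawn double bonds. That makes three sorts of neighbour for C8.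

I have three questions now. How high is each climb? How long are the two new bonds at the transition state? What charge does C8 carry there?

The climb comes first, and for that I need energies. Here the level is ωB97M-V/def2-TZVP//B3LYP-D3(BJ)/def2-SVP in the gas phase, energies are told in electronic energy and a barrier is measured from the separated molecules, save where something else is named. My first pair sets the two fluorines against the branched chain, and the barrier in electronic energy above the separated molecules at ωB97M-V/def2-TZVP//B3LYP-D3(BJ)/def2-SVP in the gas phase for the difluoromethyl member, 19.3 kcal/mol, is lower than that for the isobutyl member, 20.9 kcal/mol. The second pair sets the ester chain against the ring, and the barrier in electronic energy above the separated molecules at ωB97M-V/def2-TZVP//B3LYP-D3(BJ)/def2-SVP in the gas phase for the (methoxycarbonyl)methyl member, 20.7 kcal/mol, and that for the 2-furyl member, 19.7 kcal/mol, are about the same. The calculation finds a range of 1.6 kcal/mol between the lowest and the highest value of the barrier in electronic energy above the separated molecules at ωB97M-V/def2-TZVP//B3LYP-D3(BJ)/def2-SVP in the gas phase in the series.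

Next I look inside the transition state. The charges are IAO charges and the bond orders are of Wiberg's kind, in the IAO basis, at B3LYP-D3(BJ)/def2-SVP. How far along the path does it stand? The transition state is early in all four members.

Which new bond is the shorter one there? I take the branched chain and the ring: N4-C8 at the transition state of the isobutyl member, 2.16 Å, is shorter than N3-C9, 2.20 Å, and N4-C8 at the transition state of the 2-furyl member, 2.24 Å, is longer than N3-C9, 2.17 Å. For the other two, N3-C9 at the transition state of the difluoromethyl member, 2.17 Å, and N4-C8, 2.20 Å, are about the same, and N3-C9 at the transition state of the (methoxycarbonyl)methyl member, 2.20 Å, and N4-C8, 2.19 Å, are about the same. How does that read as progress of the two bonds? N3-C9 and N4-C8 are about equally far along at the transition state of the 2-furyl member, and N4-C8 and N3-C9 are about equally far along at the transition state of the isobutyl member.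

One quantity is left on my list: the charge on C8, the atom that carries the group. I read it member by member. The calculation places -0.03 e on C8 at the transition state of the isobutyl member and -0.04 e on C8 at the transition state of the (methoxycarbonyl)methyl member. It places -0.06 e on C8 at the transition state of the 2-furyl member and -0.09 e on C8 at the transition state of the difluoromethyl member.

Does the charge on C8 go along with the barrier here?

Among the four members, in every pair that differs in both, the lower barrier in electronic energy above the separated molecules at ωB97M-V/def2-TZVP//B3LYP-D3(BJ)/def2-SVP in the gas phase goes with the more negative charge on C8 at the transition state.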